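What barrier does this step have, and what does its transition state look like?

Begin with what the forecaster could see, and what it could not. It saw the structures, the bonds that change, the level, the medium and the question, and it saw no number of the calculation. You can stand in the same place. Here is the step as drawn: `[F:8][C:9][F:6].CCC(=O)[C:7]#[C:5]CC>>CCC(=O)[C:7]1=[C:5](CC)[C:9]1([F:8])[F:6]`. As drawn, from left to right, this step is an addition of a singlet carbene to an alkyne (a cyclopropene forms). Partner A is `[F:8][C:9][F:6]`, which bears F6, F8 and C9, and partner B is `CC[C:5]#[C:7]C(=O)CC`, which bears C5 and C7.

Read the labels with care. C9 carries both fluorine atoms. C7 is joined to the carbonyl carbon, C5 carries the ethyl group, and on the left a triple bond links the two. On the right C5-C7 is drawn as a double bond. C9-C5 and C9-C7 are the new bonds. The product on the right holds a three-membered ring.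

What can a mind do with that much? The forecaster reasoned that the two fluorine atoms would donate lone-pair density into the empty orbital of the carbene and make it less electrophilic. It reasoned that an alkyne would be a poorer partner than an alkene. The forecaster thought that the ketone beside the triple bond would pull electron density away and weaken the interaction further. The forecaster concluded that a real barrier would stand above the complex of the two partners.

The forecaster argued that the carbonyl group would leave C5 as the electron-poor end of the triple bond and C7 as the relatively electron-rich end. It inferred that the fluorine lone pairs would give C9 some nucleophilic character. It concluded that the carbene should lean toward C5. C9-C5 would then be the shorter, more developed bond at the transition state, while C9-C7 would stay well behind. Both new bonds would still be long there, and the transition state should sit early on the path.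

Now for the calculation, one question at a time. The setting, unless another is named: electronic energy, ωB97M-V/def2-TZVP//B3LYP-D3(BJ)/def2-SVP, the gas phase, with a barrier measured from the complex of the two partners. Start with the height of the climb. Keeping the structures of the saddle point and of the minima on both sides as B3LYP-D3(BJ)/def2-SVP gave them, the barrier in electronic energy above the complex of the two partners in the gas phase is 7.1 kcal/mol at B3LYP-D3(BJ)/def2-SVP, 8.9 kcal/mol at M06-2X/6-311+G(d,p), 8.9 kcal/mol at M06-2X/6-31G(d), 9.9 kcal/mol at ωB97X-D/6-311+G(d,p) and 11.1 kcal/mol at ωB97M-V/def2-TZVP. The blind forecast of 14.0 kcal/mol for the barrier in electronic energy above the complex of the two partners at ωB97M-V/def2-TZVP//B3LYP-D3(BJ)/def2-SVP in the gas phase proved 2.9 kcal/mol too high. Over the whole step the calculation has a reaction energy of -47.4 kcal/mol between the minima at the two ends of the path, in electronic energy at ωB97M-V/def2-TZVP//B3LYP-D3(BJ)/def2-SVP in the gas phase.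

Next, the new bonds at the saddle point, one at a time. Take the bond to C5. The optimised structure has a C9-C5 distance of 2.52 Å at the transition state. The forecast of 2.20 Å for C9-C5 proved 0.32 Å too short. For the bond to C7, the same structure has a C9-C7 distance of 2.04 Å. The forecast of 2.55 Å for C9-C7 proved 0.51 Å too long. The path ends with a C9-C5 distance of 1.46 Å at the product end of the path and a C9-C7 distance of 1.45 Å.

Charges and bond orders come into it now. By bond order is meant the Wiberg bond order in the IAO basis, by charge the IAO charge, at B3LYP-D3(BJ)/def2-SVP. The orbitals of the two partners are the place to begin. The gap from the HOMO of partner B to the LUMO of partner A at B3LYP-D3(BJ)/def2-SVP, 4.7 eV, is smaller than the gap from the HOMO of partner A to the LUMO of partner B at B3LYP-D3(BJ)/def2-SVP, 6.8 eV. Then look at the charge on each partner. Partner A has taken up 0.14 e of charge at the transition state, and partner B has given up 0.14 e of charge at the transition state.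

What does it cost to bring the partners into shape? The electronic distortion energy of partner A at B3LYP-D3(BJ)/def2-SVP in the gas phase, 0.8 kcal/mol, is smaller than that of partner B, 7.0 kcal/mol. Between them the calculation finds an electronic interaction energy of -6.1 kcal/mol between the two distorted partners at the transition state at B3LYP-D3(BJ)/def2-SVP in the gas phase.

Last comes the look of the transition state. Along the path the bonds change in one stage. At the saddle point the calculation has a C9-C5 bond order of 0.28 at the transition state, a C9-C7 bond order of 0.36 and a C5-C7 bond order of 2.39. How far have the two new bonds come? C9-C5 has made 27% of its change in bond order, and C9-C7 has made 34% of its change in bond order. On average the two forming bonds stand at 31% of their change in bond order. The blind forecast that the transition state would be early holds: the transition state is early.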